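The forecaster could see the drawn structures, the list of bonds that change, and the method to be used. It could see no energy, no distance and no bond order. The starting material is `[N:3]#[C:8][C@H:2](N)[CH:1]1C[CH2:9]1`, a cyclopropane ring carrying a carbon, C2, that bears both an amino group and a cyano group. The products are `C1=CC1` and `N=C=CN`. With labels on the reacting atoms the step is `N[C@@H:2]([C:8]#[N:3])[CH:1]1C[CH2:9]1>>C1[CH:9]=[CH:1]1.N[CH:2]=[C:8]=[NH:3]`.

Reading the drawing is simple enough. H9 sits on the ring carbon C9, and C9-H9 breaks. The hydrogen goes to the nitrogen of the cyano group, where N3-H9 forms. The link between side chain and ring, C2-C1, breaks, so the molecule falls into two fragments. In the ring fragment C1-C9 rises to a double bond. In the other fragment C2-C8 rises to a double bond, C8-N3 drops from a triple to a double bond, and the amino group stays on C2. The reacting atoms H9, C9, C1, C2, C8 and N3 make up a ring of six.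

The forecaster reasoned that every feature of the drawing works against an easy reaction. It thought the nitrogen of a cyano group should be a poor taker of hydrogen. The forecaster argued that the hydrogen would have to leave an ordinary saturated ring carbon. It expected a heavy price for placing a new double bond inside a three-membered ring. The forecaster judged that the amino group on C2 would help only slightly. From all this it expected a barrier above what such fragmentations would usually need. The forecaster reasoned that a costly step should have a transition state that looks like the products. It therefore expected C2-C1 to be stretched a good way, and it expected H9 to have moved a good way off C9.

Now the geometry from the calculation. The starting point has C9-H9 at 1.09 Å at the reactant end of the path and C2-C1 at 1.52 Å. The saddle point shows N3-H9 at 1.14 Å and C9-H9 at 1.64 Å and C2-C1 at 2.42 Å at the transition state. For reference, the finished product has N3-H9 at 1.03 Å at the product end of the path. The saddle point carries a single imaginary frequency of 566i cm-1, and of the stretching of the three forming and breaking bonds in the imaginary mode, C9-H9 makes up 70%.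

How far has each bond changed at that point? A word on definitions is needed here: bond orders are Wiberg bond orders in the IAO basis and charges are IAO charges, at B3LYP-D3(BJ)/def2-SVP. The calculation gives C9-H9 with a bond order of 0.22 at the transition state and C2-C1 with a bond order of 0.22, with N3-H9 with a bond order of 0.65. On progress, on average the three forming and breaking bonds stand at 77% of their change in bond order. As for the two bonds that break, C2-C1 and C9-H9 are about equally far along at the transition state. The bonds that only shift in order come out as C1-C9 with a bond order of 1.60 at the transition state, C2-C8 with a bond order of 1.52 and C8-N3 with a bond order of 2.22. For the course of the whole event, along the path the bonds change in one stage. The migrating hydrogen carries 0.14 e on H9 at the reactant end of the path and then 0.22 e on H9 at the transition state.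

What does the climb cost? The convention comes before the number: barriers are counted from the minimum at the reactant end of the path; unless something else is named they are given in electronic energy, in the gas phase, at M06-2X/def2-TZVP//B3LYP-D3(BJ)/def2-SVP. The calculation gives an 87.7 kcal/mol barrier in electronic energy above the minimum at the reactant end of the path at M06-2X/def2-TZVP//B3LYP-D3(BJ)/def2-SVP in the gas phase. For the step from end to end it gives a reaction energy of 75.6 kcal/mol in electronic energy between the minima at the two ends of the path at M06-2X/def2-TZVP//B3LYP-D3(BJ)/def2-SVP in the gas phase. A check with the other methods was also made, and on this one geometry the barrier in electronic energy above the minimum at the reactant end of the path in the gas phase comes to 80.6 kcal/mol at B3LYP-D3(BJ)/def2-SVP, 89.6 kcal/mol at ωB97M-V/def2-TZVP and 87.7 kcal/mol at M06-2X/def2-TZVP.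

That leaves the guesses, one at a time. On the height of the climb, the blind forecast of 62.0 kcal/mol for the barrier in electronic energy above the minimum at the reactant end of the path at M06-2X/def2-TZVP//B3LYP-D3(BJ)/def2-SVP in the gas phase came out 25.7 kcal/mol too low. On the bond to the migrating hydrogen, the blind forecast of 1.45 Å for C9-H9 at the transition state came out 0.19 Å too short. On the bond between side chain and ring, the forecast of 2.12 Å for C2-C1 came out 0.30 Å too short. On the character of the saddle point, the blind forecast that the transition state would be late holds: this is a late transition state.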